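Which bonds, named by their atom labels, have to be made and broken in `[H]/N=[C:8]1\[NH:2][CH:6]1/[CH:3]=N/[H]>>[H]/N=[CH:3]/[NH:2][CH:6]=[C:8]=N`? In this step, as in every member of its class, a carbon-nitrogen bond forms, a carbon-carbon bond breaks, a carbon-nitrogen bond breaks and a carbon-carbon single bond becomes a double bond; the members are steps that start from one molecule, all from two public data sets and recomputed here. The class takes in which changing bonds share an atom and leaves out all else in a structure; in size the members go up to 10 non-hydrogen atoms.

By label, N2-C3 is the bond to form, and C6-C3 and N2-C8 are the two bonds to break. The reactant is an aziridine: a three-membered ring of N2, C6 and C8, in which the ring nitrogen N2 bears one hydrogen. C8 bears no hydrogen and stands in a double bond to an imine nitrogen outside the ring, and that nitrogen carries a hydrogen of its own. C6 bears one hydrogen and a side chain that starts at C3. C3 bears one hydrogen and stands in a double bond to a second imine nitrogen, which also carries one hydrogen. At the saddle point the reacting atoms N2, C3, C6 and C8 form a ring of four atoms. The product is an open chain with no ring, a ketenimine at one end and an imine at the other. In it N2 links C3 and C6 as an amine nitrogen with one hydrogen, and C3 bears its hydrogen and its imine group. C6-C8 rises to a double bond. C8 now carries two double bonds, one to C6 and one to its nitrogen, and C6 bears one hydrogen.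

Measured from the minimum at the reactant end of the path, the two barriers share one level, B3LYP-D3(BJ)/def2-SVP, which also gave geometries and harmonic frequencies; the gas counts as ideal, 1 atm, 298.15 K; in this class one molecule passes through the saddle point. A free energy of activation holds more than the electronic barrier: the changes in zero-point energy and thermal enthalpy, and the entropy change times minus the temperature. This step has an electronic barrier of 70.4 kcal/mol; in free energy it stands at 68.4 kcal/mol: a correction of -2.0 kcal/mol. Counted over 387 of the class's steps, the correction has a median of -1.9 kcal/mol; the middle four fifths reach from -3.4 kcal/mol to -0.8 kcal/mol; the step told here lies inside that range. The rule to carry over: electronic barrier less 1.9 kcal/mol gives the barrier in free energy, within 1.5 kcal/mol for at least four in five counted steps. Here: 68.5 kcal/mol with the median correction, 68.4 kcal/mol by the calculation: 0.1 kcal/mol apart, inside the margin.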